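`[CH:1]#[CH:7].Clc1cccc(O[BH:2]Oc2cccc(Cl)c2)c1`

B2 carries H2 and two oxygen atoms, and each oxygen bears a benzene ring with a chlorine meta to it. C1 and C7 are the two carbons of acetylene, joined by a triple bond, and each has one hydrogen. The step as drawn is `[CH:1]#[CH:7].Clc1cccc(O[BH:2]Oc2cccc(Cl)c2)c1>>Clc1cccc(O[B:2](Oc2cccc(Cl)c2)[CH:1]=[CH2:7])c1`.

As drawn, from left to right, this step is a hydroboration of an alkyne by a free monomeric borane, boron and hydrogen adding to one side over four centres.

The bonds C1-B2 and C7-H2 form, and B2-H2 breaks.

What would the structures lead one to anticipate for the climb? The forecaster reasoned that oxygen lone pairs would feed the empty boron orbital and weaken its pull on the alkyne pi system. The first complex would then be weak, and the transition state should come late. The forecaster thought the meta chlorines would trim that donation slightly. It reasoned that acetylene would offer little help, having no alkyl groups.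

And the energy of the whole step? The forecaster argued that turning a pi bond into two sigma bonds would release much energy. Some conjugation in the vinyl product should add to that. The forecaster thought a stronger boron-hydrogen bond would trim the gain a little.

How high is the saddle point? What follows is electronic energy at ωB97M-V/def2-TZVP on geometries from B3LYP-D3(BJ)/def2-SVP in the gas phase wherever nothing else is named, with each barrier counted from the separated molecules. The calculation gives a barrier of 24.2 kcal/mol in electronic energy above the separated molecules at ωB97M-V/def2-TZVP//B3LYP-D3(BJ)/def2-SVP in the gas phase. The blind forecast of 26.0 kcal/mol for the barrier in electronic energy above the separated molecules at ωB97M-V/def2-TZVP//B3LYP-D3(BJ)/def2-SVP in the gas phase was 1.8 kcal/mol too high, which counts as a hit.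

What does zero-point energy do to it? Going from electronic energy to electronic energy with zero-point energy at B3LYP-D3(BJ)/def2-SVP in the gas phase moves the barrier, counted from the separated molecules, by 0.7 kcal/mol, which counts as about the same. The climb then stands at a barrier of 24.9 kcal/mol in electronic energy with zero-point energy above the separated molecules at ωB97M-V/def2-TZVP//B3LYP-D3(BJ)/def2-SVP in the gas phase.

The enthalpy of activation is the heat content of the saddle point minus that of the starting molecules, with zero-point and thermal motion counted in. Going from electronic energy to enthalpy at B3LYP-D3(BJ)/def2-SVP in the gas phase moves the barrier, counted from the separated molecules, by 0.2 kcal/mol, which counts as about the same. The computed value is a barrier of 24.0 kcal/mol in enthalpy above the separated molecules at ωB97M-V/def2-TZVP//B3LYP-D3(BJ)/def2-SVP in the gas phase.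

Free energy is the next question. Going from electronic energy to free energy (harmonic, 1 atm) at B3LYP-D3(BJ)/def2-SVP in the gas phase raises the barrier, counted from the separated molecules, by 11.9 kcal/mol. The harmonic treatment yields a barrier of 36.1 kcal/mol in free energy (harmonic, 1 atm) above the separated molecules at ωB97M-V/def2-TZVP//B3LYP-D3(BJ)/def2-SVP in the gas phase. Treating the low modes after Grimme yields a barrier of 35.9 kcal/mol in free energy (low modes after Grimme, 1 atm) above the separated molecules at ωB97M-V/def2-TZVP//B3LYP-D3(BJ)/def2-SVP in the gas phase. A change of standard state brings a barrier of 34.2 kcal/mol in free energy (harmonic, 1 M) above the separated molecules at ωB97M-V/def2-TZVP//B3LYP-D3(BJ)/def2-SVP in the gas phase. With the low modes after Grimme, the same change brings a barrier of 34.0 kcal/mol in free energy (low modes after Grimme, 1 M) above the separated molecules at ωB97M-V/def2-TZVP//B3LYP-D3(BJ)/def2-SVP in the gas phase.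

Where does the count begin? Two partners offer two starting points, the separated molecules and the complex that they form. Starting from that complex, the saddle point stands at a barrier of 28.5 kcal/mol in electronic energy above the complex of the two partners at ωB97M-V/def2-TZVP//B3LYP-D3(BJ)/def2-SVP in the gas phase. The low modes after Grimme give a barrier of 30.5 kcal/mol in free energy (low modes after Grimme, 1 atm) above the complex of the two partners at ωB97M-V/def2-TZVP//B3LYP-D3(BJ)/def2-SVP in the gas phase. Counted from the complex of the two partners the barrier in electronic energy at B3LYP-D3(BJ)/def2-SVP in the gas phase is 5.6 kcal/mol higher than counted from the separated molecules. One caution: in a basis of this size each partner borrows the other's basis functions once the two are close, which lowers the complex and the transition state by a few kcal/mol against the separated molecules (basis-set superposition).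

Where does the step lead? The path has a reaction energy of -46.2 kcal/mol in electronic energy between the minima at the two ends of the path at ωB97M-V/def2-TZVP//B3LYP-D3(BJ)/def2-SVP in the gas phase. The geometry method gives a reaction energy of -49.6 kcal/mol in electronic energy between the minima at the two ends of the path at B3LYP-D3(BJ)/def2-SVP in the gas phase. The relaxed molecules show a reaction energy of -50.7 kcal/mol in electronic energy between the separate, relaxed molecules of the two sides at ωB97M-V/def2-TZVP//B3LYP-D3(BJ)/def2-SVP in the gas phase. The blind forecast of -33.0 kcal/mol for the reaction energy in electronic energy between the separate, relaxed molecules of the two sides at ωB97M-V/def2-TZVP//B3LYP-D3(BJ)/def2-SVP in the gas phase was 17.7 kcal/mol too high.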